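What stands on the atoms that react? In `C[C:4](=O)[O:9]/[C:8](C)=[CH:6]\[C:5](=[O:7])C(C)(C)C`, C5 carries a tert-butyl group and a double bond to O7. Next to it is C6, which bears one hydrogen and is doubly bonded to C8. C8 carries a methyl group and O9, and O9 is bonded to C4, the carbonyl carbon of an acetyl group. In `C[C:8](=[O:9])/[CH:6]=[C:5](\[O:7][C:4](C)=O)C(C)(C)C` the same acetyl group stands on O7. C5 keeps its tert-butyl group, C6 keeps its hydrogen, and C8 keeps its methyl group. The two structures hold the same atoms, so nothing enters or leaves. The whole change reads `CC(C)(C)[C:5](/[CH:6]=[C:8](/C)[O:9][C:4](C)=O)=[O:7]>>CC(C)(C)/[C:5](=[CH:6]/[C:8](C)=[O:9])[O:7][C:4](C)=O`.

What has to change? O7-C4 forms and O9-C4 breaks. Along the chain between the two oxygens, C5-C6 rises to a double bond and C8-O9 rises to a double bond, while O7-C5 drops to a single bond and C6-C8 drops to a single bond.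

Two drawn ends leave the way between them open, and a careful reader asks what has to be known about it. How high is the barrier? Where on the path does the transition state lie? Do O7-C4 and O9-C4 change together, or one after the other?

Each answer needs its terms defined. Energies are given in electronic energy at B3LYP-D3(BJ)/def2-SVP in the gas phase, unless something else is named, and a barrier is counted from the minimum at the reactant end of the path. Further, by bond order is meant the Wiberg bond order in the IAO basis.

Start with C4, the atom that moves from O9 to O7, and with its distance to each oxygen. Where does it stand partway along? At 25% of the stretch of the path in which the bonds change the electronic energy at B3LYP-D3(BJ)/def2-SVP in the gas phase is 5.2 kcal/mol above the minimum at the reactant end of the path, with O7-C4 at 2.15 Å (bond order 0.12), O9-C4 at 1.44 Å (0.85).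

The next place to look is the top of the path. Where on the stretch does the transition state lie? The transition state lies at 53% of the stretch of the path in which the bonds change. A place on the path is one measure, and the bonds themselves are another, so the sceptic asks for both. Judged by how far the bond changes have come, the transition state is central. The atoms to inspect at that top are once again C4, O7 and O9, and at 53% of the stretch of the path in which the bonds change the electronic energy at B3LYP-D3(BJ)/def2-SVP in the gas phase is 12.1 kcal/mol above the minimum at the reactant end of the path, with O7-C4 at 1.73 Å (bond order 0.48), O9-C4 at 1.73 Å (0.48).

How high is the climb to that point, counted properly from the start of the path? The calculation gives a barrier in electronic energy above the minimum at the reactant end of the path at B3LYP-D3(BJ)/def2-SVP in the gas phase that comes to 12.1 kcal/mol. Beside it stands a barrier in electronic energy above the minimum at the reactant end of the path at ωB97M-V/def2-TZVP//B3LYP-D3(BJ)/def2-SVP in the gas phase that comes to 13.8 kcal/mol.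

One question remains, and two snapshots of the path are a thin basis for it. Is there an intermediate stage on the way from one oxygen to the other, and how do the two bonds at C4 move relative to each other? Along the path the bonds change in one stage, and along the path O9-C4 and O7-C4 change together.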